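Question: what does "the barrier" mean for the endo cycloaddition `N#C[C:5]([CH:4]=[CH2:3])=[CH2:9].CN1C(=O)[CH:8]=[CH:1]C1=O>>CN1C(=O)[C@H:8]2[CH2:3][CH:4]=[C:5](C#N)[CH2:9][C@H:1]2C1=O`, and which numbers may carry that name?

Two bonds have to be made. C3-C8 forms between one methylene end of `[CH2:3]=[CH:4][C:5](=[CH2:9])C#N` and one ring carbon of `CN1C(=O)[CH:8]=[CH:1]C1=O`. C9-C1 forms between the other methylene end and the neighbouring ring carbon. Around them the drawn bonds shift. C3-C4 drops to a single bond, C5-C9 drops to a single bond, and C8-C1 drops to a single bond. C4-C5 rises to a double bond, and C5 keeps its cyano group. The reacting atoms C3, C4, C5, C9, C1 and C8 form a ring of six atoms at the endo transition state, and nothing is broken outright. The product is `CN1C(=O)[C@H]2CC=C(C#N)C[C@H]2C1=O`.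

There is one saddle point, yet two things are open. From which starting point is its height counted? How does that height depend on the level of theory, with the geometries kept as they are?

A convention comes before any energy: the level is ωB97M-V/def2-TZVP//B3LYP-D3(BJ)/def2-SVP in the gas phase and the energies are given in electronic energy, unless something else is named; a barrier is counted from the separated molecules.

With that convention, the calculation finds a barrier of 11.9 kcal/mol in electronic energy above the separated molecules at ωB97M-V/def2-TZVP//B3LYP-D3(BJ)/def2-SVP in the gas phase.

Now the starting point. What if the two molecules have already met when the count begins? For the same saddle point the computed result is then a barrier of 14.5 kcal/mol in electronic energy above the complex of the two partners at ωB97M-V/def2-TZVP//B3LYP-D3(BJ)/def2-SVP in the gas phase.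

How far apart do the two starting points lie? In the optimised structures, counted from the complex of the two partners the barrier in electronic energy at B3LYP-D3(BJ)/def2-SVP in the gas phase is 5.2 kcal/mol higher than counted from the separated molecules. Keep basis-set superposition in mind: with a double-zeta basis, partners that sit close use each other's basis functions, so the complex and the saddle point both come out a few kcal/mol too low relative to the separated molecules.

Next comes the second open question. Side by side, the barrier in electronic energy above the separated molecules in the gas phase, always with the saddle point and the minima on both sides as optimised at B3LYP-D3(BJ)/def2-SVP, comes to 4.5 kcal/mol at B3LYP-D3(BJ)/def2-SVP, 3.0 kcal/mol at PBE0-D3(BJ)/def2-SVP, 6.5 kcal/mol at PBE0-D3(BJ)/def2-TZVP, 9.3 kcal/mol at ωB97X-D/def2-SVP and 11.9 kcal/mol at ωB97M-V/def2-TZVP.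

What does each change of method do to the height of the saddle point? To begin, set against B3LYP-D3(BJ)/def2-SVP, PBE0-D3(BJ)/def2-SVP//B3LYP-D3(BJ)/def2-SVP lowers the barrier, counted from the separated molecules, by 1.5 kcal/mol, both in electronic energy in the gas phase. Next, set against B3LYP-D3(BJ)/def2-SVP, PBE0-D3(BJ)/def2-TZVP//B3LYP-D3(BJ)/def2-SVP raises the barrier, counted from the separated molecules, by 2.0 kcal/mol, both in electronic energy in the gas phase. Finally, set against B3LYP-D3(BJ)/def2-SVP, ωB97X-D/def2-SVP//B3LYP-D3(BJ)/def2-SVP raises the barrier, counted from the separated molecules, by 4.8 kcal/mol, both in electronic energy in the gas phase.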